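As drawn, the two reactants share one bicyclic frame. In `COC(=O)[C:8]1=[C:7](C(F)(F)F)[C@@H:4]2CC[C@H:5]1[C:9]2=[O:1]` the carbonyl carbon C9 bridges the ring carbons C4 and C5. C7 carries a trifluoromethyl group and is bonded to C4, C8 carries the methoxycarbonyl group and is bonded to C5, and a double bond joins C7 and C8. The second reactant, `CC(=O)OC[C:8]1=[C:7](C(F)(F)F)[C@H:4]2CC[C@@H:5]1[C:9]2=[O:1]`, has the acetoxymethyl group in that place on C8. Both lose carbon monoxide, as drawn here for the first: `COC(=O)[C:8]1=[C:7](C(F)(F)F)[C@@H:4]2CC[C@H:5]1[C:9]2=[O:1]>>COC(=O)[C:8]1=[CH:5]CC[CH:4]=[C:7]1C(F)(F)F.[C-:9]#[O+:1]`. C4-C9 breaks and C5-C9 breaks, and C9 leaves with O1.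

The change is therefore one group on C8. No bond to C8 breaks in the drawn reaction, and C8 stands next to C5, a carbon that gives up its bond to C9.

The forecaster reasoned that a diene would grow across C4, C7, C8 and C5 at the transition state. It expected the methoxycarbonyl group to conjugate with that system and to stabilise it better than the starting alkene. It reasoned that the acetoxymethyl group would stand apart from the alkene behind a saturated carbon and could not conjugate. The forecaster concluded that the methoxycarbonyl member would have the lower barrier, and it guessed a definite gap between the two.

The level is ωB97M-V/def2-TZVP//B3LYP-D3(BJ)/def2-SVP in the gas phase and the energies are given in electronic energy, unless something else is named; a barrier is counted from the reactant at its lowest located minimum. The blind forecast that the methoxycarbonyl member would have the lower barrier holds: the barrier in electronic energy above the reactant at its lowest located minimum at ωB97M-V/def2-TZVP//B3LYP-D3(BJ)/def2-SVP in the gas phase for the methoxycarbonyl member, 34.9 kcal/mol, is lower than that for the acetoxymethyl member, 37.3 kcal/mol. As to the size of the effect, the blind forecast of 1.5 kcal/mol for the gap by which the methoxycarbonyl member would lie below the other, both barriers taken in electronic energy above the reactant at its lowest located minimum at ωB97M-V/def2-TZVP//B3LYP-D3(BJ)/def2-SVP in the gas phase, came out 0.9 kcal/mol too small, which counts as a hit. Stated from one member to the other, the barrier in electronic energy above the reactant at its lowest located minimum at ωB97M-V/def2-TZVP//B3LYP-D3(BJ)/def2-SVP in the gas phase of the methoxycarbonyl member lies 2.4 kcal/mol below that of the acetoxymethyl member.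

The transition states come next. The bond to look at now is C5-C9, at the carbon bonded to C8. C5-C9 at the transition state of the methoxycarbonyl member, 2.04 Å, is shorter than that bond at the transition state of the acetoxymethyl member, 2.12 Å. C4 is bonded to C7, the carbon that bears the trifluoromethyl group. For the bond at that end, C4-C9 at the transition state of the methoxycarbonyl member, 2.17 Å, is longer than that bond at the transition state of the acetoxymethyl member, 2.07 Å. Within the methoxycarbonyl member, C5-C9 at the transition state of the methoxycarbonyl member, 2.04 Å, is shorter than C4-C9, 2.17 Å. Within the acetoxymethyl member, C5-C9 at the transition state of the acetoxymethyl member, 2.12 Å, is longer than C4-C9, 2.07 Å.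

Bond orders give a second measure of these structures. Bond orders are Wiberg bond orders in the IAO basis, at B3LYP-D3(BJ)/def2-SVP. For C5-C9, the share of its change in bond order that C5-C9 has made at the transition state of the acetoxymethyl member, 58%, and that at the transition state of the methoxycarbonyl member, 54%, are about the same. For C4-C9, the share of its change in bond order that C4-C9 has made at the transition state of the acetoxymethyl member, 55%, is smaller than that at the transition state of the methoxycarbonyl member, 62%. Inside one member the two bonds compare directly: at the transition state of the acetoxymethyl member, C5-C9 and C4-C9 are about equally far along. Along the path, the transition state is central in both members.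

Where the step ends, the reaction energy in electronic energy between the separate, relaxed molecules of the two sides at ωB97M-V/def2-TZVP//B3LYP-D3(BJ)/def2-SVP in the gas phase for the acetoxymethyl member, 8.0 kcal/mol, is higher than that for the methoxycarbonyl member, 5.6 kcal/mol. Beside the barriers above stands a second pair: the barrier in electronic energy above the reactant at its lowest located minimum at B3LYP-D3(BJ)/def2-SVP in the gas phase for the acetoxymethyl member, 34.8 kcal/mol, is higher than that for the methoxycarbonyl member, 32.2 kcal/mol.

Does the C5-C9 distance at the transition state go along with the barrier here?

In this pair the lower barrier in electronic energy above the reactant at its lowest located minimum at ωB97M-V/def2-TZVP//B3LYP-D3(BJ)/def2-SVP in the gas phase goes with the shorter C5-C9 distance at the transition state.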